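The bonds to make and break, atom label by atom label, are all in this drawing: `CC(=O)[CH:2]=[N+:1]=[N-:4].CCS(=O)(=O)[C:3]#[N:6]>>CCS(=O)(=O)[C:3]1=[N:6][N:4]=[N:1][C@H:2]1C(C)=O`. The step drawn here, read from left to right, is a 1,3-dipolar cycloaddition of a diazo compound to a cyano group.

Left side, first molecule: a diazo ketone. C2 is the diazo carbon, double-bonded to N1. N1 carries a formal plus charge and the end nitrogen, N4, a formal minus charge. An acetyl group sits on C2, attached through its carbonyl carbon, and C2 also bears one hydrogen. Left side, second molecule: a sulfonyl cyanide, with C3 triple-bonded to N6 and an ethylsulfonyl group on C3, attached through sulfur.

Right side: one neutral molecule, built around a five-membered ring of C2, C3, N6, N4 and N1. Two bonds are new: C2-C3 joins the two carbons, and N4-N6 joins the end nitrogen of the diazo unit to the cyano nitrogen. No drawn bond is gone outright. C2-N1 drops to a single bond. C3-N6 is triple on the left and double on the right. The formal charges on N1 and N4 are gone from the product as drawn. C2, now a ring carbon, is a tetrahedral stereocentre, drawn as one enantiomer.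

Energies, geometries and harmonic frequencies alike come from B3LYP-D3(BJ)/def2-SVP, gas phase; throughout this class two molecules become one; both reaction energies are taken between the separate, relaxed molecules of the two sides, the reactant side's energy being taken off the product side's. This step has an electronic reaction energy of -14.2 kcal/mol; with zero-point energy it stands at -10.7 kcal/mol: a correction of +3.5 kcal/mol. Every vibration keeps some energy even at absolute zero, its zero-point energy; where two molecules join, part of their translation and rotation turns into new vibrations, which add to the product side's zero-point energy. Class aside, over 22,029 computed steps in which two molecules become one, none larger than 28 non-hydrogen atoms, the median of the corrections is +4.5 kcal/mol and four in five fall between +3.4 kcal/mol and +5.6 kcal/mol; for a step whose class is not counted, that gives: electronic reaction energy plus 4.5 kcal/mol, margin 1.1 kcal/mol. That count is mostly of cycloadditions, though, and a whole class of any kind can lie outside its margin. Set apart as this class, 63 counted steps show a median correction of +4.0 kcal/mol, with +3.2 kcal/mol to +4.6 kcal/mol for four in five; the step told here stands inside that range. The class's rule gives a further step's reaction energy with zero-point energy as its electronic reaction energy plus 4.0 kcal/mol, give or take 0.8 kcal/mol, that range's farthest reach from its median; neither margin says how accurate a reaction energy is at this level: each measures the spread of the correction. The coarser rule, worked on this step, gives -9.7 kcal/mol where the calculation has -10.7 kcal/mol: 1.0 kcal/mol apart, inside the coarser rule's margin of 1.1 kcal/mol. The class's rule yields -14.2 kcal/mol plus 4.0 kcal/mol, that is -10.2 kcal/mol, and leaves 0.5 kcal/mol to the computed -10.7 kcal/mol: inside the class's margin of 0.8 kcal/mol; on this step the class's rule is the closer of the two.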